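We begin at the board with the step as drawn: `N#CCC[S:6][O:4][CH2:2][C:3]#[CH:1]>>N#CCC[S@:6]([CH:1]=[C:3]=[CH2:2])=[O:4]`.

As drawn, from left to right, this step is a [2,3]-sigmatropic rearrangement of a propargylic sulfenate to an allenyl sulfoxide.

The forecaster pictured a lone pair on S6 reaching for the terminal alkyne carbon C1. Let us read the drawing with that thought in mind. In the reactant S6 is bonded to O4, O4 to C2 and C2 to C3, and C3 is joined to C1 by a triple bond. The chain with the cyano group stays on S6 from one side of the arrow to the other. On the product side C1-S6 is a new bond and C2-O4 is lost. C3-C2 rises to a double bond, O4-S6 rises to a double bond, and C1-C3 is drawn as a double bond in place of the triple one. The reacting atoms S6, O4, C2, C3 and C1 make up a ring of five atoms at the transition state.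

How high should the climb be? The forecaster reasoned that the sulfur-oxygen single bond should be weak and that the sulfoxide should be much more stable, so the shift should be easy. It reasoned that the cyano group should slightly reduce the nucleophilicity of sulfur and should raise the barrier a little. It thought that the bending of the alkyne should push the barrier up somewhat as well.

What about the geometry of the saddle point? The forecaster reasoned that C1-S6 should stay long because sulfur would act as a large, soft nucleophile. It expected C2-O4 to be clearly stretched. The forecaster judged that partial bond making and partial bond breaking should meet in a central transition state.

We leave those thoughts on the board and turn to the calculation. The optimised saddle point carries a single imaginary frequency of 331i cm-1, and the path runs in one stage. Now the motion in that mode. Of the stretching of the two forming and breaking bonds in the imaginary mode, C1-S6 makes up 27%. Of the stretching of the two forming and breaking bonds in the imaginary mode, C2-O4 makes up 73%.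

Next we go through the two bonds one at a time. The product carries C1-S6 measuring 1.84 Å at the product end of the path. The saddle point has C1-S6 measuring 2.35 Å at the transition state. The forecast of 2.45 Å for C1-S6 was 0.10 Å too long, which counts as a hit.

The bond that breaks comes next. The reactant carries C2-O4 measuring 1.43 Å at the reactant end of the path. The saddle point has C2-O4 measuring 1.87 Å at the transition state. The forecast of 1.95 Å for C2-O4 was 0.08 Å too long, which counts as a hit.

Lengths alone leave the electrons out, so we add them to the board. Here the bond orders are of Wiberg's kind, in the IAO basis and the charges are IAO charges, at B3LYP-D3(BJ)/def2-SVP. The optimised structure has a bond order of 0.38 for C1-S6 at the transition state and a bond order of 0.49 for C2-O4. Around the ring we write down a bond order of 1.39 for C3-C2, a bond order of 1.12 for O4-S6 and a bond order of 2.39 for C1-C3. Sulfur has 0.33 e on S6 at the reactant end of the path and then 0.66 e on S6 at the transition state. Oxygen has -0.50 e on O4 at the reactant end of the path and then -0.64 e on O4 at the transition state.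

How far along are the two bonds? C1-S6 stands at 46% of its change in bond order, and C2-O4 stands at 49% of its change in bond order. On average the two forming and breaking bonds stand at 47% of their change in bond order. C2-O4 and C1-S6 are about equally far along at the transition state. The blind forecast that the transition state would be central holds: this is a central transition state.

That brings us to the energies. The level is PBE0-D3(BJ)/def2-TZVP//B3LYP-D3(BJ)/def2-SVP in the gas phase and the energies are given in electronic energy, unless something else is named; a barrier is counted from the minimum at the reactant end of the path. Between the two ends of the step the calculation has a -10.0 kcal/mol reaction energy in electronic energy between the minima at the two ends of the path at PBE0-D3(BJ)/def2-TZVP//B3LYP-D3(BJ)/def2-SVP in the gas phase.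

What does a surrounding continuum do? Going from the gas phase to a conductor-like polarizable continuum model of acetonitrile at B3LYP-D3(BJ)/def2-SVP, in electronic energy, moves the barrier, counted from the reactant at its lowest located minimum, by 0.2 kcal/mol, which counts as about the same. Going from the gas phase to a conductor-like polarizable continuum model of toluene at B3LYP-D3(BJ)/def2-SVP, in electronic energy, moves the barrier, counted from the reactant at its lowest located minimum, by 0.1 kcal/mol, which counts as about the same.

And how high is the climb itself? With the saddle point and the minima on both sides kept as optimised at B3LYP-D3(BJ)/def2-SVP, the barrier in electronic energy above the minimum at the reactant end of the path in the gas phase comes to 22.0 kcal/mol at B3LYP-D3(BJ)/def2-SVP, 20.0 kcal/mol at B3LYP-D3(BJ)/6-31G(d), 17.4 kcal/mol at B3LYP-D3(BJ)/def2-TZVP, 23.9 kcal/mol at ωB97M-V/def2-TZVP and 18.2 kcal/mol at PBE0-D3(BJ)/def2-TZVP. The blind forecast of 19.0 kcal/mol for the barrier in electronic energy above the minimum at the reactant end of the path at PBE0-D3(BJ)/def2-TZVP//B3LYP-D3(BJ)/def2-SVP in the gas phase was 0.8 kcal/mol too high, which counts as a hit.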